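Here is our step, `C[C:4](=[CH2:2])[C:8](F)=[CH2:9].COC(OC)[CH:3]=[O:7]>>COC(OC)[C@@H:3]1[CH2:9][C:8](F)=[C:4](C)[CH2:2][O:7]1`, and you begin with the bonds to be made: C9-C3 forms and C2-O7 forms. What else has to change? C3-O7 drops to a single bond, C9-C8 drops to a single bond and C4-C2 drops to a single bond, while C8-C4 rises to a double bond. Now read the product: O7, C3, C9, C8, C4 and C2 make up a six-membered ring, with the fluorine on C8, the methyl group on C4 and the dimethoxymethyl group on C3.

As drawn, from left to right, this step is a hetero-Diels-Alder reaction of a diene with a heterodienophile.

Where do the structures come from? The saddle point and the minima on both sides were optimised at B3LYP-D3(BJ)/def2-SVP in the gas phase. The saddle point is endo, and the reacting atoms in it form a ring of six atoms. Every other level you meet today is a single point on those structures. Two questions are open. How high is the barrier at each level? And how far does the number differ from one level to the next?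

Now you need an energy. Unless something else is named, barriers are counted from the separated molecules and given in electronic energy, in the gas phase, at B3LYP-D3(BJ)/def2-SVP.

Begin with the level that produced the structures: the calculation gives a 15.0 kcal/mol barrier at B3LYP-D3(BJ)/def2-SVP in the gas phase, in electronic energy, above the separated molecules. And from one side of the step to the other? Here you have a -32.6 kcal/mol reaction energy at B3LYP-D3(BJ)/def2-SVP in the gas phase, in electronic energy, between the separate, relaxed molecules of the two sides.

Take the dispersion term away and keep the basis set. You then read a 23.0 kcal/mol barrier at B3LYP/def2-SVP//B3LYP-D3(BJ)/def2-SVP in the gas phase, in electronic energy, above the separated molecules. Across the step, that level has a -26.9 kcal/mol reaction energy at B3LYP/def2-SVP//B3LYP-D3(BJ)/def2-SVP in the gas phase, in electronic energy, between the separate, relaxed molecules of the two sides. At B3LYP-D3(BJ)/def2-SVP, in electronic energy, the D3(BJ) dispersion term lowers the barrier, counted from the separated molecules, by 8.0 kcal/mol.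

Put the dispersion term back and change the basis set. What do you get now? The answer is a 19.5 kcal/mol barrier at B3LYP-D3(BJ)/def2-TZVP//B3LYP-D3(BJ)/def2-SVP in the gas phase, in electronic energy, above the separated molecules. For the step as a whole there stands a -24.7 kcal/mol reaction energy at B3LYP-D3(BJ)/def2-TZVP//B3LYP-D3(BJ)/def2-SVP in the gas phase, in electronic energy, between the separate, relaxed molecules of the two sides. Set against B3LYP-D3(BJ)/def2-SVP, B3LYP-D3(BJ)/def2-TZVP//B3LYP-D3(BJ)/def2-SVP raises the barrier, counted from the separated molecules, by 4.5 kcal/mol; both barriers are in electronic energy in the gas phase.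

Three further levels remain, so take them one at a time. The next calculation yields a 21.7 kcal/mol barrier at M06-2X/def2-TZVP//B3LYP-D3(BJ)/def2-SVP in the gas phase, in electronic energy, above the separated molecules. Beside it you write a -31.7 kcal/mol reaction energy at M06-2X/def2-TZVP//B3LYP-D3(BJ)/def2-SVP in the gas phase, in electronic energy, between the separate, relaxed molecules of the two sides. Set against B3LYP-D3(BJ)/def2-SVP, M06-2X/def2-TZVP//B3LYP-D3(BJ)/def2-SVP raises the barrier, counted from the separated molecules, by 6.7 kcal/mol; both barriers are in electronic energy in the gas phase.

What about the level after that? You find a 20.9 kcal/mol barrier at ωB97M-V/def2-TZVP//B3LYP-D3(BJ)/def2-SVP in the gas phase, in electronic energy, above the separated molecules. Next to it goes a -31.7 kcal/mol reaction energy at ωB97M-V/def2-TZVP//B3LYP-D3(BJ)/def2-SVP in the gas phase, in electronic energy, between the separate, relaxed molecules of the two sides. Set against B3LYP-D3(BJ)/def2-SVP, ωB97M-V/def2-TZVP//B3LYP-D3(BJ)/def2-SVP raises the barrier, counted from the separated molecules, by 5.9 kcal/mol; both barriers are in electronic energy in the gas phase.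

And the last one? Its single point gives a 22.0 kcal/mol barrier at ωB97X-D/def2-TZVP//B3LYP-D3(BJ)/def2-SVP in the gas phase, in electronic energy, above the separated molecules. The step as a whole comes out with a -30.6 kcal/mol reaction energy at ωB97X-D/def2-TZVP//B3LYP-D3(BJ)/def2-SVP in the gas phase, in electronic energy, between the separate, relaxed molecules of the two sides. Set against B3LYP-D3(BJ)/def2-SVP, ωB97X-D/def2-TZVP//B3LYP-D3(BJ)/def2-SVP raises the barrier, counted from the separated molecules, by 7.0 kcal/mol; both barriers are in electronic energy in the gas phase.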